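`[N-:7]=[N+:9]=[O:5].CC(C)(C)OC(=O)[CH:6]=[CH2:2]>>CC(C)(C)OC(=O)[C@@H:6]1[N:7]=[N:9][O:5][CH2:2]1`

`[N-:7]=[N+:9]=[O:5].CC(C)(C)[CH:6]=[CH2:2]>>CC(C)(C)[C@H:6]1[N:7]=[N:9][O:5][CH2:2]1`

One class holds both reactions shown: taken from left to right as drawn, either one is a 1,3-dipolar cycloaddition of nitrous oxide to an alkene.

In the tert-butoxycarbonyl member and in the tert-butyl member alike, the left-hand side holds two separate molecules. One is nitrous oxide, drawn as the chain N7, N9, O5 with a negative formal charge on N7 and a positive one on N9. The other is a terminal alkene with the double bond C2-C6: C2 is the methylene end, and C6 bears one hydrogen and the group that varies. The right-hand side of each holds a single molecule with a five-membered ring, running C6, N7, N9, O5, C2 and back to C6. Two bonds form, O5-C2 and N7-C6. C2-C6 drops to a single bond, O5-N9 drops to a single bond, and the formal charges are gone. The one group changed between the members stands on C6 on both sides, directly on an atom whose bonds change; on the right-hand side that atom is the ring carbon bonded to N7 and C2. The tert-butoxycarbonyl member joins C6 to a carbonyl carbon, whose ester oxygen carries a tert-butyl unit. The tert-butyl member joins C6 to a quaternary carbon bearing three methyl groups.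

Which member has the lower, that is the more negative, reaction energy is said only for differences above 1.0 kcal/mol; the structures of reactants and products were optimised once, at B3LYP-D3(BJ)/def2-SVP, and both levels use them; right-hand side less left-hand side, taken between the separate, relaxed molecules of the two sides: that is either member's reaction energy; only the level changes; the reaction energies stay electronic and in the gas phase.

Taken at M06-2X/def2-TZVP, the reaction energy is -6.6 kcal/mol in the tert-butoxycarbonyl member's case and -11.6 kcal/mol in the tert-butyl member's: the tert-butyl member is lower in reaction energy by 5.0 kcal/mol.

At ωB97M-V/def2-TZVP the tert-butoxycarbonyl member shows a reaction energy of -8.5 kcal/mol, the tert-butyl member one of -13.3 kcal/mol; the two differ by 4.8 kcal/mol, with the tert-butyl member the lower.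

Subtracting the tert-butoxycarbonyl member's reaction energy from the tert-butyl member's gives the energy of a formal exchange: the tert-butyl member's reaction forwards, the tert-butoxycarbonyl member's backwards.

The step from M06-2X/def2-TZVP to ωB97M-V/def2-TZVP changes the reaction energy of the tert-butoxycarbonyl member by -1.9 kcal/mol and that of the tert-butyl member by -1.7 kcal/mol: the difference goes from -5.0 kcal/mol to -4.8 kcal/mol, a change of 0.2 kcal/mol.

Within the class (245 counted pairs from 216 reactions), 0.2 kcal/mol is the median size of a difference's change, 2.2 kcal/mol that of a reaction energy's shift; in eight pairs out of ten the change is 0.5 kcal/mol or less; a lower member is named at M06-2X/def2-TZVP in 173 pairs; at ωB97M-V/def2-TZVP that member stays lower in 167, gives way in none, and the call is too close in 6; this pair is one of the pairs counted for the class.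

On a further pair from this class, carry the difference at M06-2X/def2-TZVP over unchanged; eight times out of ten the difference at ωB97M-V/def2-TZVP lies within 0.5 kcal/mol of that; the lower member stays the lower in 167 of 173 pairs that can be ranked; single reaction energies are shifted at least twice as much, 2.2 kcal/mol against 0.2 kcal/mol in the median; whether either level is right in itself, these counts do not say.

Held against that rule, this pair's difference changes by 0.2 kcal/mol, within the rule's 0.5 kcal/mol; the ranking is the same both times: the tert-butyl member lies lower at M06-2X/def2-TZVP and at ωB97M-V/def2-TZVP.

How often such an estimate holds was counted on some computed cases of the class; for further cases it may hold less often.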